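Let me read the structures as drawn. I start with the trifluoroacetyl member: `C/[N:5]=[N+:3](\C)[N-:6]C(=O)C(F)(F)F.CC[C:9]#[CH:2]>>CC[C:9]1=[CH:2][N:6](C(=O)C(F)(F)F)[N:3](C)[N:5]1C`. I see three nitrogens in a row. N5 carries a methyl group and a double bond to N3. N3 stands in the middle, with a methyl group and the plus charge. N6 carries the minus charge and the trifluoroacetyl group. Across from them stands a terminal alkyne: C9 carries an ethyl group and C2 carries a hydrogen. Two bonds form, N5-C9 and N6-C2, so a ring of five atoms closes.

The other member starts from `C/[N:5]=[N+:3](\C)[N-:6]C(=O)OC`, and the alkyne stays. I count one change: the group on N6 is now methoxycarbonyl. It sits directly on an atom that gains a bond.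

Before any number, a blind forecaster reasoned that both groups would draw charge from N6 into the carbonyl. It thought the trifluoroacetyl group would do this more strongly, and it expected N6 to be a poorer nucleophile there. The forecaster reasoned that the filled orbital of the dipole would meet the empty orbital of the alkyne, and that a lowered filled orbital would mean a higher barrier. It also thought more delocalization would have to be given up on the way to the transition state. The forecaster expected the methoxycarbonyl member to have the lower barrier. The forecaster judged the swap a meaningful electronic change, and it expected a clear gap between the two barriers.

The level is ωB97M-V/def2-TZVP//B3LYP-D3(BJ)/def2-SVP in the gas phase and the energies are given in electronic energy, unless something else is named; a barrier is counted from the separated molecules. The blind forecast that the methoxycarbonyl member would have the lower barrier holds: the barrier in electronic energy above the separated molecules at ωB97M-V/def2-TZVP//B3LYP-D3(BJ)/def2-SVP in the gas phase for the methoxycarbonyl member, 12.2 kcal/mol, is lower than that for the trifluoroacetyl member, 13.3 kcal/mol. On the size of the gap, the blind forecast of 3.0 kcal/mol for the gap by which the methoxycarbonyl member would lie below the other, both barriers taken in electronic energy above the separated molecules at ωB97M-V/def2-TZVP//B3LYP-D3(BJ)/def2-SVP in the gas phase, came out 1.9 kcal/mol too large, which counts as a hit. I carry one number into the transition states: the barrier in electronic energy above the separated molecules at ωB97M-V/def2-TZVP//B3LYP-D3(BJ)/def2-SVP in the gas phase of the methoxycarbonyl member lies 1.1 kcal/mol below that of the trifluoroacetyl member.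

Now I take the transition states one bond at a time. Charges are IAO charges and bond orders are Wiberg bond orders in the IAO basis, at B3LYP-D3(BJ)/def2-SVP. The group sits on N6. The bond to ask about is N6-C2, and I set N5-C9 beside it. N6-C2 and N5-C9 are about equally far along at the transition state of the trifluoroacetyl member. At the transition state of the methoxycarbonyl member, N6-C2 and N5-C9 are about equally far along. The transition state is early in both members.

Now I compare the two members bond by bond and atom by atom. The two members are about the same in the share of its change in bond order that N5-C9 has made, the share of its change in bond order that N6-C2 has made, the charge on N5, the charge on C9 and the charge on C2, all at the transition state. One atom remains, N6, the one that carries the group. The charge on N6 at the transition state of the methoxycarbonyl member, -0.27 e, is more negative than that at the transition state of the trifluoroacetyl member, -0.24 e.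

Where does the step end? The reaction energy in electronic energy between the separate, relaxed molecules of the two sides at ωB97M-V/def2-TZVP//B3LYP-D3(BJ)/def2-SVP in the gas phase for the trifluoroacetyl member, -61.2 kcal/mol, is higher than that for the methoxycarbonyl member, -63.1 kcal/mol.

I go back to the barriers once more, now at the level of the geometry. The barrier in electronic energy above the separated molecules at B3LYP-D3(BJ)/def2-SVP in the gas phase for the trifluoroacetyl member, 7.2 kcal/mol, and that for the methoxycarbonyl member, 6.8 kcal/mol, are about the same.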